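`CCO[C:7](=[CH2:2])[CH2:3][O:4][C:8](C)=[S:5]`

Notes to self on this step. An ethoxy group sits on C7, next to the two methylene carbons C2 and C3 that react, and a methyl group sits on C8, between O4 and S5. Drawn out, the step is `CCO[C:7](=[CH2:2])[CH2:3][O:4][C:8](C)=[S:5]>>CCO[C:7]([CH2:2][S:5][C:8](C)=[O:4])=[CH2:3]`. The step drawn here, read from left to right, is a [3,3] rearrangement of an O-allylic thiono compound to the S-allylic thiolo compound, drawn as one step. On the left, C7 is double-bonded to C2, a terminal methylene, and single-bonded to C3, another methylene, which bears O4. O4 links C3 to C8, and C8 carries S5 as a double-bonded sulfur. On the right, S5 links C2 to C8, C8 carries O4 as a carbonyl oxygen, and C3 is now the terminal methylene on C7. S5-C2 is the new bond, and O4-C3 breaks. C8-O4 rises to a double bond and S5-C8 drops to a single bond. On the carbon side, C3-C7 rises to a double bond and C7-C2 drops to a single bond. The transition state is a boat, and its ring of six atoms is S5, C8, O4, C3, C7 and C2. Electronic energies in the gas phase are used throughout; the two levels differ in how the energy is computed, not in the structures: the geometries are those of B3LYP-D3(BJ)/def2-SVP; a reaction energy is the difference between the reactant and the product, each at its lowest located minimum. At B3LYP-D3(BJ)/def2-SVP this step's reaction energy is -12.6 kcal/mol; at ωB97M-V/def2-TZVP it is -13.8 kcal/mol: the reaction energy shifts by -1.2 kcal/mol. For this class (344 counted steps), the shift has a median of -1.3 kcal/mol, eight of ten from -1.9 kcal/mol to -0.8 kcal/mol; this step, one of those counted, lies inside that span. As to a further step of the class, take 1.3 kcal/mol off the value at B3LYP-D3(BJ)/def2-SVP, and the result estimates that step's reaction energy at ωB97M-V/def2-TZVP, with a margin of 0.6 kcal/mol, as far as that span reaches from the median; it is the shift's spread that the margin measures: how near either level comes to the true value is another matter. On this step: -12.6 kcal/mol less 1.3 kcal/mol gives -13.9 kcal/mol; the value computed at ωB97M-V/def2-TZVP is -13.8 kcal/mol, a gap of 0.1 kcal/mol, inside the margin.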